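Trust the drawing and nothing beyond it. At the reactant end of the path the two molecules share no bond, and the step as drawn is `C/[CH:7]=[N+:8](/C)[O-:2].COC(=O)C[C:3]#[CH:5]>>COC(=O)C[C:3]1=[CH:5][C@H:7](C)[N:8](C)[O:2]1`.

As drawn, from left to right, this step is a 1,3-dipolar cycloaddition of a nitrone to an alkyne.

Start with the atoms. In the nitrone, C7 carries a methyl group and one hydrogen and is double-bonded to N8. N8 carries a methyl group of its own and the positive charge, and O2, singly bonded to N8, carries the negative charge. In the alkyne, C5 is the terminal carbon with its hydrogen, triple-bonded to C3, and C3 carries a methylene group bearing the ester group.

Now the demands of the drawing. C7-C5 forms, and O2-C3 forms. C7-N8 drops to a single bond. C5-C3 is drawn triple on the left and double on the right. Which carbon of the alkyne goes to which atom of the nitrone is fixed by the labels: C5 goes to C7, and C3 goes to O2. The methylene group stays on C3, the hydrogen stays on C5, and the formal charges on N8 and O2 are gone on the right. The product as drawn holds a ring of five atoms. That ring runs through C3, C5, C7, N8 and O2 and closes back at C3.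

Heights and distances have to come from the calculation. In what comes now, the level is B3LYP-D3(BJ)/def2-SVP in the gas phase and the energies are given in electronic energy, unless something else is named; a barrier is counted from the complex of the two partners. Bond orders are Wiberg bond orders in the IAO basis.

How far apart do C7 and C5 stand on the climb, and O2 and C3?

The point at 25% of the stretch of the path in which the bonds change has an electronic energy at B3LYP-D3(BJ)/def2-SVP in the gas phase of 15.9 kcal/mol above the complex of the two partners, with 2.34 Å for C7-C5 (bond order 0.19), 2.28 Å for O2-C3 (0.16).

Where along that stretch does the transition state sit?

39% of the stretch of the path in which the bonds change lies before the transition state.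

How high does it stand?

The calculation finds an 18.2 kcal/mol barrier at B3LYP-D3(BJ)/def2-SVP in the gas phase, in electronic energy, above the complex of the two partners. Right beside it stands a 20.7 kcal/mol barrier at ωB97M-V/def2-TZVP//B3LYP-D3(BJ)/def2-SVP in the gas phase, in electronic energy, above the complex of the two partners.

How far have the two forming bonds come at that saddle point, judged by bond order?

The two forming bonds have made 32% of their change in bond order at the transition state, on average: by that measure (under 40% early, over 60% late) it is early; where it lies on the way, in per cent of the stretch, is another measure. The path runs in one stage.

What do C7-C5 and O2-C3 show near the close of the stretch?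

The point at 98% of the stretch of the path in which the bonds change has an electronic energy at B3LYP-D3(BJ)/def2-SVP in the gas phase of 30.1 kcal/mol below the complex of the two partners, with 1.56 Å for C7-C5 (bond order 0.96), 1.46 Å for O2-C3 (0.96).

Finished there? the point at 98% of that stretch is not the path's end: its energy stands 8.4 kcal/mol above the minimum at the product end of the path.

The step has a reaction energy of -38.5 kcal/mol at B3LYP-D3(BJ)/def2-SVP in the gas phase, in electronic energy, between the minima at the two ends of the path.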